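We put the step on the board: `[nH]1c2c(c(c1)[C@H]1N(C(=O)/[CH:2]=[CH:7]\c3ccc(O)cc3)N=C(c3ccncc3)O1)cccc2.o1[cH:9][cH:6][cH:8][cH:1]1>>C1(=NN([C@@H](O1)c1c2ccccc2[nH]c1)C(=O)[C@@H:2]1[C@H:9]2O[C@H:1]([CH:8]=[CH:6]2)[C@@H:7]1c1ccc(cc1)O)c1ccncc1`.

The forecaster thought of the furan as a poor diene that would have to give up the stabilisation of its ring. The forecaster saw the drawings, the changing bonds, the method and what was asked, and no number. It reasoned that the ring nitrogen would pass part of its lone pair into the one carbonyl group and leave only moderate activation of the alkene. It argued that the para-hydroxyphenyl group on C7 would push density into the alkene and weaken its electrophilicity. It reasoned that the Z geometry would twist the aryl and acyl groups out of conjugation and make the approach of the furan harder. Those were the grounds for its figure for the barrier.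

For the two new bonds the forecaster assumed that the carbon beta to the carbonyl would be the more electrophilic end. It expected C7-C1 to be the shorter of the two at the saddle point. It pictured negative charge building on C2 as C1 attacked C7. The forecaster reasoned that the aryl group on C7 would reduce that polarisation and keep the difference between the two bonds moderate.

Now we turn to the calculation. The reaction is a Diels-Alder reaction. On the board, C2 carries the carbonyl group and C7 the para-hydroxyphenyl group. C1 and C9 flank the furan oxygen, with C8 and C6 between them. In the product C7-C1 and C2-C9 are new bonds, C2-C7 becomes single, C1-C8 and C6-C9 drop to single bonds, and C8-C6 rises to a double bond.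

Both geometries and energies stem from OrbMol v2, which is a neural network potential. The potential approximates ωB97M-V/def2-TZVPD. Geometries and energies both carry a correction from a small network taught on like steps at the potential's target DFT level. Gas-phase electronic energy is meant, counted from the partners' complex.

How high is the climb? The calculation yields a barrier that comes to 30.8 kcal/mol. The blind guess of 27.0 kcal/mol for the barrier proved 3.8 kcal/mol too low. For the step as a whole we write down an energy of reaction of -1.5 kcal/mol, from one end of the path to the other. The start is one located arrangement of the partners, in one conformer, which need not be the lowest.

What does the saddle point look like? GFN2-xTB supplied both the charges and the Wiberg bond orders. Between the partners, the furan has given up electron density at the transition state, and the substrate has taken up electron density at the saddle point. The two new bonds show a bond order of 0.42 for C7-C1 at the transition state and a bond order of 0.32 for C2-C9. The alkene of the substrate shows a bond order of 1.40 for C2-C7. Around the furan carbons we write a bond order of 1.30 for C1-C8, a bond order of 1.54 for C8-C6 and a bond order of 1.34 for C6-C9.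

Now the distances, and we take the product as our reference. There we find C7-C1 at 1.56 Å at the path's end and a C2-C9 distance of 1.57 Å at the product end. The saddle point has C7-C1 at 2.04 Å. The guess of 2.13 Å for C7-C1 proved 0.09 Å too long. The other new bond stands at a C2-C9 distance of 2.19 Å at the transition state. The forecast of 2.42 Å for C2-C9 came out 0.23 Å too long. The carbonyl group on the alkene lies under the diene (endo), and the other approach is not told here.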